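In `C/[CH:2]=[CH:6]/[CH2:4][O:9]/[CH:5]=[CH:8]\c1cccc(C#N)c1>>C[C@@H:2]([CH:6]=[CH2:4])[C@H:8](c1cccc(C#N)c1)[CH:5]=[O:9]`, the bond C8-C2 forms and the bond O9-C4 breaks. In the same step C5-O9 rises to a double bond, C4-C6 rises to a double bond, C8-C5 drops to a single bond and C6-C2 drops to a single bond. As drawn, from left to right, this step is a Claisen-type [3,3]-sigmatropic rearrangement of an allyl vinyl or allyl aryl ether, sulfide or amine.

Read along the reactant, the chain runs from C2 through C6, C4, O9 and C5 to C8. C2 bears the methyl group, C8 bears the benzene ring with its cyano group, and O9 is the one heteroatom in the chain. O9-C4 is the middle bond of that chain, so the step cuts the chain at its centre and joins its two ends. At the saddle point the reacting atoms form a ring of six atoms, and that ring is a chair: the atoms lie roughly as in the chair form of cyclohexane.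

This one saddle point can be quoted as several correct numbers. How high does it lie? From which structure is its height counted? How far does the number move when the method changes on the same geometries, and how far when a continuum surrounds the molecule?

Now the height itself. Unless something else is named, barriers are counted from the reactant at its lowest located minimum and given in electronic energy, in the gas phase, at ωB97M-V/def2-TZVP//B3LYP-D3(BJ)/def2-SVP. The calculation assigns the saddle point a barrier of 30.2 kcal/mol in electronic energy above the reactant at its lowest located minimum at ωB97M-V/def2-TZVP//B3LYP-D3(BJ)/def2-SVP in the gas phase.

The zero of the count is a choice of its own. The minimum at the reactant end of the path is a separate starting point, and from there the step has a barrier of 30.2 kcal/mol in electronic energy above the minimum at the reactant end of the path at ωB97M-V/def2-TZVP//B3LYP-D3(BJ)/def2-SVP in the gas phase.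

The next variable is the method applied to the energies, with the structures left untouched. With the saddle point and the minima on both sides kept as optimised at B3LYP-D3(BJ)/def2-SVP, the barrier in electronic energy above the reactant at its lowest located minimum in the gas phase comes to 23.7 kcal/mol at B3LYP-D3(BJ)/def2-SVP, 30.1 kcal/mol at M06-2X/6-311+G(d,p), 31.5 kcal/mol at M06-2X/def2-TZVP, 28.8 kcal/mol at ωB97X-D/6-311+G(d,p) and 30.2 kcal/mol at ωB97M-V/def2-TZVP. Each of these can also be read against the level that produced the geometries. Taking the methods in turn, with B3LYP-D3(BJ)/def2-SVP as the reference, M06-2X/6-311+G(d,p)//B3LYP-D3(BJ)/def2-SVP gives a barrier, counted from the reactant at its lowest located minimum, that is 6.4 kcal/mol higher, in electronic energy in the gas phase. Next in line, with B3LYP-D3(BJ)/def2-SVP as the reference, M06-2X/def2-TZVP//B3LYP-D3(BJ)/def2-SVP gives a barrier, counted from the reactant at its lowest located minimum, that is 7.8 kcal/mol higher, in electronic energy in the gas phase. The third comparison runs the same way: with B3LYP-D3(BJ)/def2-SVP as the reference, ωB97X-D/6-311+G(d,p)//B3LYP-D3(BJ)/def2-SVP gives a barrier, counted from the reactant at its lowest located minimum, that is 5.1 kcal/mol higher, in electronic energy in the gas phase.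

Last comes the surrounding medium, treated for two solvents with two continuum models each. For the first solvent, the barrier, counted from the reactant at its lowest located minimum, moves by 1.0 kcal/mol on the way from the gas phase into a conductor-like polarizable continuum model of acetonitrile, at B3LYP-D3(BJ)/def2-SVP, in electronic energy: the two values count as about the same; the barrier, counted from the reactant at its lowest located minimum, moves by 0.1 kcal/mol on the way from the gas phase into the SMD (solvation model based on density) continuum model of acetonitrile, at B3LYP-D3(BJ)/def2-SVP, in electronic energy: the two values count as about the same. For the second, the barrier, counted from the reactant at its lowest located minimum, moves by 0.5 kcal/mol on the way from the gas phase into a conductor-like polarizable continuum model of toluene, at B3LYP-D3(BJ)/def2-SVP, in electronic energy: the two values count as about the same; the barrier, counted from the reactant at its lowest located minimum, moves by 0.4 kcal/mol on the way from the gas phase into the SMD (solvation model based on density) continuum model of toluene, at B3LYP-D3(BJ)/def2-SVP, in electronic energy: the two values count as about the same.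

Where does the step lead? The product `[CH2:4]=[CH:6][C@H:2](C)[C@@H:8]([CH:5]=[O:9])c1cccc(C#N)c1` carries an aldehyde at C5 and a terminal alkene at C6 and C4, and the new bond C8-C2 joins two stereocentres. The step has a -8.7 kcal/mol reaction energy in electronic energy between the minima at the two ends of the path at B3LYP-D3(BJ)/def2-SVP in the gas phase. The path shows a -11.9 kcal/mol reaction energy in electronic energy between the minima at the two ends of the path at ωB97M-V/def2-TZVP//B3LYP-D3(BJ)/def2-SVP in the gas phase.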